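`FC(F)(F)c1cccc(/[CH:7]=[CH:8]/[CH2:1][Si:2](F)(F)F)c1`

Question: what does exchanging the 3-(trifluoromethyl)phenyl group on C7 for a fluorine atom do to the shift of the trifluorosilyl group from C1 to C7, and to the transition state of that shift?

The two reactions as drawn are `FC(F)(F)c1cccc(/[CH:7]=[CH:8]/[CH2:1][Si:2](F)(F)F)c1>>FC(F)(F)c1cccc([C@@H:7]([CH:8]=[CH2:1])[Si:2](F)(F)F)c1` and `F/[CH:7]=[CH:8]/[CH2:1][Si:2](F)(F)F>>F[C@H:7]([CH:8]=[CH2:1])[Si:2](F)(F)F`. In each reactant, C1 is a methylene carbon that carries Si2, and C8 and C7 are the two alkene carbons of the chain. Si2 starts on one end of this three-carbon chain and finishes on the other: Si2-C7 forms and Si2-C1 breaks, in the same step. In the drawn products, C1-C8 rises to a double bond and C8-C7 drops to a single bond.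

The group that varies stands on C7, an atom that gains a bond. In one member, C7 carries the 3-(trifluoromethyl)phenyl group, a benzene ring that bears a trifluoromethyl group. In the other member, a fluorine atom is bonded directly to C7. C1, C8 and the three fluorines on Si2 are drawn alike in both.

Three things are open. How high is the barrier in each member? How far has each bond come at each transition state? Where does each step end?

Energies are given in electronic energy at ωB97M-V/def2-TZVP//B3LYP-D3(BJ)/def2-SVP in the gas phase, unless something else is named, and a barrier is counted from the reactant at its lowest located minimum. For the barrier, the calculation finds that from the 3-(trifluoromethyl)phenyl member to the fluoro member the barrier in electronic energy above the reactant at its lowest located minimum at ωB97M-V/def2-TZVP//B3LYP-D3(BJ)/def2-SVP in the gas phase goes up by 5.7 kcal/mol, from 47.5 kcal/mol to 53.2 kcal/mol.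

Now the two transition states, bond by bond. Bond orders are Wiberg bond orders in the IAO basis, at B3LYP-D3(BJ)/def2-SVP. The change was made on C7. The bond to ask about at the outset is the one that forms there. Si2-C7 stands at 39% of its change in bond order at the transition state of the 3-(trifluoromethyl)phenyl member, and Si2-C7 stands at 44% of its change in bond order at the transition state of the fluoro member.

Next comes the breaking bond at the other end of the chain. How does Si2-C1 stand against Si2-C7 in the member with the ring? At the transition state of the 3-(trifluoromethyl)phenyl member, Si2-C1 is further along than Si2-C7. Set side by side, the two members are about the same in the mean share of their change in bond order that the two forming and breaking bonds have made and the share of its change in bond order that Si2-C1 has made, all at the transition state. As for the place of the saddle point on the path, the transition state is central in both members.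

How evenly do the two bonds change? The synchronicity at the transition state of the 3-(trifluoromethyl)phenyl member, 0.74, is smaller than that at the transition state of the fluoro member, 0.83.

Where does the step end? In both products C7 holds Si2, and C8 and C1 form a terminal alkene. Between these two products, the reaction energy in electronic energy between the separate, relaxed molecules of the two sides at ωB97M-V/def2-TZVP//B3LYP-D3(BJ)/def2-SVP in the gas phase for the fluoro member, 8.7 kcal/mol, is higher than that for the 3-(trifluoromethyl)phenyl member, 5.7 kcal/mol.

How far does the difference in barrier hang on the level of theory? With the geometry's own method, the barrier in electronic energy above the reactant at its lowest located minimum at B3LYP-D3(BJ)/def2-SVP in the gas phase for the 3-(trifluoromethyl)phenyl member, 47.1 kcal/mol, is lower than that for the fluoro member, 53.6 kcal/mol.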